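`COC(=O)C[N+:3](=[CH2:4])[O-:7].Fc1cccc([C:9]#[CH:8])c1`

Five atoms make the ring I have to watch: C4, N3, O7, C8 and C9. I write the reaction down and keep those labels in front of me: `COC(=O)C[N+:3](=[CH2:4])[O-:7].Fc1cccc([C:9]#[CH:8])c1>>COC(=O)C[N:3]1[CH2:4][C:9](c2cccc(F)c2)=[CH:8][O:7]1`. The step drawn here, read from left to right, is a 1,3-dipolar cycloaddition of a nitrone to an alkyne.

I start on the left. N3 carries a positive formal charge and O7 a negative one. N3 is doubly bonded to C4, the methylene end, and singly bonded to O7. Its third substituent is a methylene carrying the ester group, and that chain stands outside the ring. In the other molecule, C9 carries the fluorophenyl ring, with the fluorine meta to the alkyne. C8 is the terminal carbon and carries the hydrogen.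

Now the right side. Two bonds form: C4-C9 and O7-C8. That closes a ring of five atoms, with N3 bonded to both C4 and O7. C4-N3 drops to a single bond. C9-C8 is drawn triple on the left and double in the ring. The formal charges are gone on the right. That settles what the drawing can tell me.

Energies and bond orders come next, so I fix what they mean. Energies are given in electronic energy at B3LYP-D3(BJ)/def2-SVP in the gas phase and a barrier is counted from the complex of the two partners, unless something else is named. Charges are IAO charges and bond orders are Wiberg bond orders in the IAO basis.

Where on the path does the transition state lie? The transition state lies at 40% of the stretch of the path in which the bonds change. I stop there and look at C4 facing C9, and at O7 facing C8. 40% of the way along the stretch of the path in which the bonds change, the electronic energy at B3LYP-D3(BJ)/def2-SVP in the gas phase lies 15.1 kcal/mol above the complex of the two partners; C4-C9 measures 2.27 Å (bond order 0.30), O7-C8 measures 2.04 Å (0.35).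

How high is the climb to that saddle point? The calculation gives a barrier of 15.1 kcal/mol at B3LYP-D3(BJ)/def2-SVP in the gas phase, in electronic energy, above the complex of the two partners. Beside it I put a barrier of 17.8 kcal/mol at ωB97M-V/def2-TZVP//B3LYP-D3(BJ)/def2-SVP in the gas phase, in electronic energy, above the complex of the two partners.

How far have the bond changes come at the transition state? Judged by how far the bond changes have come at the transition state, 31% on average (under 40% early, over 60% late), the transition state is early; the per cent of the stretch says where it lies on the way, which is another measure.

Which of the two new bonds has come further at that point? At the transition state, O7-C8 and C4-C9 are about equally far along.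

And along the whole path, do C4-C9 and O7-C8 change together, or one after the other? Along the path C4-C9 and O7-C8 change together. I note that as settled. Along the path the bonds change in one stage.

I walk on past the saddle point and keep my eye on the same pairs, C4 with C9 and O7 with C8. 77% of the way along the stretch of the path in which the bonds change, the electronic energy at B3LYP-D3(BJ)/def2-SVP in the gas phase lies 10.5 kcal/mol below the complex of the two partners; C4-C9 measures 1.81 Å (bond order 0.80), O7-C8 measures 1.64 Å (0.84). The point at 77% of that stretch is not the path's end: its energy stands 33.5 kcal/mol above the minimum at the product end of the path. The calculation gives a reaction energy of -44.0 kcal/mol at B3LYP-D3(BJ)/def2-SVP in the gas phase, in electronic energy, between the minima at the two ends of the path.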